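A: Take `CC(C)c1cccc(-[n:6]2[n:5][n:2][c:1](C)[n:8]2)c1>>CC(C)c1cccc([N-:6][N+:8]#[C:1]C)c1.[N:2]#[N:5]`. The forecaster reasoned at first sight that the five-membered ring would shed dinitrogen and leave a three-atom chain behind.

B: Name the atoms before we go further. What stands in that ring?

A: The ring holds C1, N2, N5, N6 and N8. N6 bears the aryl ring with its isopropyl group, and C1 bears the methyl group. C1-N2 and N6-N5 break, N2 and N5 leave as dinitrogen, and N6, N8 and C1 stay joined as the chain. The step drawn here, read from left to right, is a loss of dinitrogen from a 2,5-disubstituted tetrazole to a nitrile imine.

B: What height of barrier did the forecaster expect, and on what grounds?

A: The forecaster reasoned that the ring would give up its stabilization before the triple bond of dinitrogen was complete. It concluded that this cost would set the height of the barrier.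

B: And the groups on the ring?

A: The forecaster thought the aryl group on N6 would help by spreading the negative charge developing on that nitrogen into its own ring. It expected the methyl group on C1 to give a slight stabilization to the carbon of the forming fragment. The forecaster judged that neither group would be strongly activating. The isopropyl group was thought to be too remote to count.

B: What did it picture for the two breaking bonds at the saddle point?

A: The forecaster argued that the nitrogen-nitrogen bond would be the weaker ring bond, and that N6-N5 would stretch well beyond a single bond. C1-N2 should stretch strongly as well, starting from its value in the ring.

B: And the position of the saddle point along the path?

A: The forecaster reasoned that the loss of ring stabilization would weigh on the first part of the path. It argued that the release of dinitrogen would weigh on the other side. It concluded that the transition state would be central.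

B: Now the calculation. Begin with C1-N2: what does it look like at each end of the stretch?

A: The optimised reactant has a C1-N2 distance of 1.36 Å at the reactant end of the path, and the saddle point has a C1-N2 distance of 1.78 Å at the transition state. The forecast of 1.90 Å for C1-N2 is 0.12 Å longer than the calculated value and counts as a hit.

B: And N6-N5?

A: In the calculation the same ring starts with an N6-N5 distance of 1.33 Å at the reactant end of the path, and the saddle point stands at an N6-N5 distance of 2.19 Å at the transition state. On this bond, the forecast of 2.05 Å for N6-N5 is 0.14 Å shorter than the calculated value and counts as a hit.

B: Is that structure a true saddle point, on a single path from the ring to the fragments?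

A: The structure has a single imaginary frequency of 439i cm-1, and the path runs in one stage. Of the stretching of the two breaking bonds in the imaginary mode, C1-N2 makes up 87%.

B: How high does it lie?

A: Unless something else is named, an energy here is an electronic energy at ωB97M-V/def2-TZVP on geometries from B3LYP-D3(BJ)/def2-SVP in the gas phase, and a barrier is counted from the minimum at the reactant end of the path. The calculation gives a 47.1 kcal/mol barrier in electronic energy above the minimum at the reactant end of the path at ωB97M-V/def2-TZVP//B3LYP-D3(BJ)/def2-SVP in the gas phase. The blind forecast of 39.0 kcal/mol for the barrier in electronic energy above the minimum at the reactant end of the path at ωB97M-V/def2-TZVP//B3LYP-D3(BJ)/def2-SVP in the gas phase lies 8.1 kcal/mol under the calculated value.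

B: How far have the bonds come at that point?

A: By bond order is meant the Wiberg bond order in the IAO basis, by charge the IAO charge, at B3LYP-D3(BJ)/def2-SVP. The saddle point carries a C1-N8 bond order of 1.90 at the transition state and an N5-N2 bond order of 2.51. The bond order of N6-N5 at the transition state, 0.31, is smaller than that of C1-N2, 0.53.

B: What are those two as shares of their whole change?

A: C1-N2 stands at 60% of its change in bond order at the transition state, and N6-N5 stands at 76% of its change in bond order. The two breaking bonds have made 68% of their change in bond order on average, with a synchronicity of 0.88 at the transition state.

B: And the charge on N6, the atom that carries the aryl ring?

A: On that atom stand 0.15 e on N6 at the reactant end of the path and -0.18 e on N6 at the transition state.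

B: Where on the path does the saddle point stand, then?

A: The blind forecast that the transition state would be central does not hold: the saddle point is late.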